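A: In `c1cccc2C(C(C[CH:6]=[O:9])=C(C(c21)=O)O)=O.[OH:4][C:10](=O)[C@@H]1CCC[N:11]1[C:3]1CCCC[CH:2]=1>>c1cc2c(cc1)C(=O)C(O)=C(C[C@@H:6]([C@@H:2]1CCCC/[C:3]1=[N+:11]1\[C@@H](CCC1)[C:10]([O-:4])=O)[OH:9])C2=O`, C6-C2 and O9-H4 have to form, and H4-O4 has to break. The drawing shows an addition of a proline enamine to an aldehyde.

B: What sits on those atoms?

A: C6 is the aldehyde carbon of the substrate, double-bonded to O9 and joined to a methylene group on the ring. C2 is the alkene carbon of the cyclohexanone proline enamine that carries a hydrogen. Its double-bond partner, C3, bears N11, the ring nitrogen of the proline unit. H4 sits on O4 of the carboxylic acid group, and the carbon of that group, C10, stands on the ring carbon next to N11.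

B: And what else differs between the two drawings?

A: In the product, C3-C2 becomes single, N11-C3 becomes a double bond, and O9-C6 becomes a single bond. O9 carries the former H4 as a hydroxyl group, C10 carries a carboxylate group, and C6 and C2 are both drawn as stereocentres.

B: So the two molecules meet at two sites: C6 with C2, and O9 with the former H4. How close are C6 and C2 at the transition state?

A: The saddle point has a C6-C2 separation of 2.00 Å at the transition state, against C6-C2 at 1.56 Å in the path's last minimum.

B: Is H4 nearer O4 or O9 there?

A: H4-O4 in the transition state, 1.04 Å, is shorter than O9-H4, 1.47 Å. For comparison, the calculation places H4-O4 at 0.98 Å at the reactant end and O9-H4 at 0.99 Å at the end of the path.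

B: How far have these three bonds changed at the saddle point?

A: The bond orders are Wiberg's, taken from GFN2-xTB. The computation shows C6-C2 with a bond order of 0.42 at the saddle, O9-H4 with a bond order of 0.17 and H4-O4 with a bond order of 0.67.

B: Then the bonds around C3 and the two oxygens?

A: C3 shows C3-C2 with a bond order of 1.34 and N11-C3 with a bond order of 1.37. On the oxygen side there are O9-C6 with a bond order of 1.46 and O4-C10 with a bond order of 1.25.

B: How high is the barrier?

A: Counting starts at the two partners' complex, in gas-phase electronic energy, where nothing else is named. The source of the energies and structures is OrbMol v2 (a neural network potential). For this step the calculation gives a barrier that comes to 9.0 kcal/mol. The path began from one starting conformer.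

B: And the energy of the step as a whole?

A: Computed, this step has a reaction energy that comes to -6.3 kcal/mol between the minima at either end. The potential was built to copy ωB97M-V/def2-TZVPD. The energy of the saddle point was lowered by three tenths of a kcal/mol, to agree with DFT on related steps.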